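A: Start with the reactant as drawn, `C=[C:4]([CH:3]=O)[C:5](N)=[C:6](C)C`. C4 carries a terminal methylene group through a double bond, the formyl carbon C3, and C5. C5 bears the amino group and is doubly bonded to C6, and C6 holds two methyl groups.

B: And the product?

A: `C=[C:4]=[C:5](N)[C:6](C)(C)[CH:3]=O`. The formyl group now sits on C6, beside the two methyl groups. C4 has kept its methylene group and is doubly bonded on both sides. The amino group is still on C5.

B: So the formyl carbon walks from one end of the C4, C5, C6 chain to the other. Which bonds does that take?

A: C6-C3 forms and C4-C3 breaks. Between them, C5-C4 rises to a double bond and C5-C6 drops to a single bond.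

B: Four atoms then, C3, C4, C5 and C6. How are they arranged at the saddle point?

A: There the reacting atoms form a ring of four atoms, with C3 bridging C4 and C6. The saddle point and the minima on both sides were optimised at B3LYP-D3(BJ)/def2-SVP, and the other levels are single points on those geometries.

B: Then my questions. How high is the climb for moving a formyl group this way? And how much does that number move when the level changes?

A: The convention comes before any energy: the level is B3LYP-D3(BJ)/def2-SVP in the gas phase and the energies are given in electronic energy, unless something else is named; a barrier is counted from the minimum at the reactant end of the path.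

B: Give me the shifts to begin with. What happens when only the dispersion term in the name is taken away?

A: Set against B3LYP-D3(BJ)/def2-SVP, B3LYP/def2-SVP//B3LYP-D3(BJ)/def2-SVP moves the barrier, counted from the minimum at the reactant end of the path, by 0.0 kcal/mol, which counts as about the same, both in electronic energy in the gas phase.

B: Next the two levels with the other basis set in their names.

A: Set against B3LYP-D3(BJ)/def2-SVP, M06-2X/def2-TZVP//B3LYP-D3(BJ)/def2-SVP lowers the barrier, counted from the minimum at the reactant end of the path, by 1.4 kcal/mol, both in electronic energy in the gas phase.

B: And the remaining one?

A: Set against B3LYP-D3(BJ)/def2-SVP, ωB97M-V/def2-TZVP//B3LYP-D3(BJ)/def2-SVP lowers the barrier, counted from the minimum at the reactant end of the path, by 1.6 kcal/mol, both in electronic energy in the gas phase.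

B: Now the barriers themselves, in that same order of levels.

A: According to the calculation, with the saddle point and the minima on both sides kept as optimised at B3LYP-D3(BJ)/def2-SVP, the barrier in electronic energy above the minimum at the reactant end of the path in the gas phase comes to 55.0 kcal/mol at B3LYP-D3(BJ)/def2-SVP, 54.9 kcal/mol at B3LYP/def2-SVP, 53.6 kcal/mol at M06-2X/def2-TZVP and 53.4 kcal/mol at ωB97M-V/def2-TZVP.

B: The product is a different arrangement of the same atoms. Where does it lie in energy against the reactant, level by level?

A: At the geometry's own level the calculation gives a 15.8 kcal/mol reaction energy in electronic energy between the minima at the two ends of the path at B3LYP-D3(BJ)/def2-SVP in the gas phase.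

B: With the dispersion term gone?

A: For that the calculation gives a 16.1 kcal/mol reaction energy in electronic energy between the minima at the two ends of the path at B3LYP/def2-SVP//B3LYP-D3(BJ)/def2-SVP in the gas phase.

B: Then the last two.

A: The calculation gives a 13.6 kcal/mol reaction energy in electronic energy between the minima at the two ends of the path at M06-2X/def2-TZVP//B3LYP-D3(BJ)/def2-SVP in the gas phase, and then a 13.7 kcal/mol reaction energy in electronic energy between the minima at the two ends of the path at ωB97M-V/def2-TZVP//B3LYP-D3(BJ)/def2-SVP in the gas phase.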